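`N#CC[C:4]#[N+:3][S-:8].COC[C:5](c1ncco1)=[O:2]`

Two bonds have to be made, C4-C5 and S8-O2, and none is broken outright, as the drawing shows: `N#CC[C:4]#[N+:3][S-:8].COC[C:5](c1ncco1)=[O:2]>>COC[C@:5]1(c2ncco2)[C:4](CC#N)=[N:3][S:8][O:2]1`. As drawn, from left to right, this step is a 1,3-dipolar cycloaddition of a nitrile sulfide to a carbonyl group. This way round is one of two ways in which these two partners could add; calculation alone does not settle which way such partners take in an experiment. The nitrile sulfide is `N#CC[C:4]#[N+:3][S-:8]`, with a chain of three atoms, C4, N3 and S8. C4 is joined to N3 by a triple bond and carries a cyanomethyl group. N3 bears the formal positive charge, and S8, at the other end of the chain, bears the formal negative charge. The carbonyl partner is the ketone `COC[C:5](c1ncco1)=[O:2]`. Its carbonyl carbon C5 is double-bonded to O2 and carries two groups: a methoxymethyl group and an oxazole ring, attached through the ring carbon that lies between the ring nitrogen and the ring oxygen. C4 and S8 are the two ends of the chain, and C5 and O2 are the two ends of the carbonyl group. C5-O2 drops to a single bond. C4-N3, a triple bond in the nitrile sulfide, is a double bond in the product, `COC[C@:5]1(c2ncco2)[C:4](CC#N)=[N:3][S:8][O:2]1`. This product holds a new five-membered ring of C5, C4, N3, S8 and O2, and the formal charges are gone. C5 now bears O2, C4, the methoxymethyl group and the oxazole ring, and it is a new stereocentre, drawn as one configuration. C4 now bears the cyanomethyl group, C5 and the double bond to N3. The two barriers are taken from the separated molecules; one level serves throughout, B3LYP-D3(BJ)/def2-SVP, for geometries and harmonic frequencies too; free energies are for ideal gases at 1 atm each, 298.15 K; in this class two molecules meet at the saddle point. To reach a free energy of activation the electronic barrier is corrected for zero-point energy, for thermal enthalpy and, through minus the temperature times its change, for entropy. +15.3 kcal/mol: that is the correction of this step, whose barrier is 5.1 kcal/mol in electronic energy and 20.4 kcal/mol in free energy. By itself the entropy term is +14.8 kcal/mol: two molecules that moved freely are one unit at the saddle point, and that motion is now vibration. The corrections of 52 counted steps of the class have a median of +13.8 kcal/mol; four fifths lie from +12.3 kcal/mol to +15.1 kcal/mol; the step told here lies over that range. Once 13.8 kcal/mol was added, the electronic barrier came within the margin, 1.5 kcal/mol, of the barrier in free energy in at least four of five counted steps; estimate a further step likewise. On this step the rule predicts 18.9 kcal/mol, the calculation finds 20.4 kcal/mol, 1.5 kcal/mol away, inside the margin; the margin is the greater distance from the median to an end of the range, so a step past the end nearer the median may still fall inside it.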